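Given `Fc1ccc([C:9]#[N+:8][CH2-:7])cc1.COC(=O)OC[C:6]#[CH:5]>>COC(=O)OC[C:6]1=[CH:5][C:9](c2ccc(F)cc2)=[N:8][CH2:7]1`, the forecaster thought first of the negative charge drawn on C7. The step drawn here, read from left to right, is a 1,3-dipolar cycloaddition of a nitrile ylide to an alkyne. Partner A is `[CH2-:7][N+:8]#[C:9]c1ccc(F)cc1`, which bears C7, N8 and C9, and partner B is `[CH:5]#[C:6]COC(=O)OC`, which bears C5 and C6. In partner A, C9 bears the fluorophenyl ring and is triply bound to N8, while N8 also carries C7. In partner B, C5 is the terminal carbon of the triple bond, and C6 bears the methylene group of the carbonate. The new bonds to be made are C9-C5 and C7-C6. The product carries a five-membered ring with one nitrogen in it.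

The forecaster reasoned, probably mistakenly, that the occupied frontier orbital should sit mainly on C7 and that this carbon should act as the nucleophile; in such a nitrile ylide the nucleophilic end is usually the nitrile carbon, C9. It argued that the methylene group with the carbonate should pull electron density from C6 and leave that carbon open to attack by C7. It expected C7-C6 to be the shorter forming bond and C9-C5 the markedly longer one. The forecaster reasoned that two strong new bonds in place of two pi bonds should make the step strongly exothermic, and that the transition state should therefore be early. It thought that the barrier above the complex should stem from a weakly activated alkyne and from a dipole that must bend.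

Each of these claims needs its own number. Does a single saddle point connect the two ends? The path runs in one stage, and the transition state shows a single imaginary frequency of 269i cm-1.

How long are the forming bonds at that point? The optimised structure has C9-C5 measuring 2.42 Å at the transition state; the forecast of 2.60 Å for C9-C5 proved 0.18 Å too long. The same structure has C7-C6 measuring 2.59 Å. The forecast of 2.20 Å for C7-C6 proved 0.39 Å too short. C7-C6 at the transition state, 2.59 Å, is longer than C9-C5, 2.42 Å. How is the motion across the saddle point shared out? Of the stretching of the two forming bonds in the imaginary mode, C7-C6 makes up 66%.

A distance is one measure, and a sceptic wants a second. The charges are IAO charges and the bond orders are of Wiberg's kind, in the IAO basis, at B3LYP-D3(BJ)/def2-SVP. How much bonding has developed at the saddle point? The calculation has C9-C5 with a bond order of 0.22 at the transition state and C7-C6 with a bond order of 0.17. Beside them stand C5-C6 with a bond order of 2.65 and C7-N8 with a bond order of 1.48. C9-C5 has covered 19% of the way to its product bond order, and C7-C6 has covered 17% of the way to its product bond order. The two forming bonds have made 18% of their change in bond order on average. On the look of this structure, the blind forecast that the transition state would be early holds: this is an early transition state.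

Energies come next, and they need a stated footing. Unless something else is named, an energy here is an electronic energy at ωB97M-V/def2-TZVP on geometries from B3LYP-D3(BJ)/def2-SVP in the gas phase and a barrier is counted from the complex of the two partners. What separates the two ends of the path? The calculation gives a -95.1 kcal/mol reaction energy between the minima at the two ends of the path, in electronic energy at ωB97M-V/def2-TZVP//B3LYP-D3(BJ)/def2-SVP in the gas phase. Which pairing of frontier orbitals has the narrower spacing? The gap from the HOMO of partner A to the LUMO of partner B at B3LYP-D3(BJ)/def2-SVP, 5.8 eV, is smaller than the gap from the HOMO of partner B to the LUMO of partner A at B3LYP-D3(BJ)/def2-SVP, 6.1 eV.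

What does it cost to bend the partners into their shapes at the saddle point? The electronic distortion energy of partner A at B3LYP-D3(BJ)/def2-SVP in the gas phase, 8.4 kcal/mol, is larger than that of partner B, 5.7 kcal/mol. Against this cost stands an electronic interaction energy of -10.9 kcal/mol between the two distorted partners at the transition state at B3LYP-D3(BJ)/def2-SVP in the gas phase. The 8.4 kcal/mol of electronic energy to distort partner A, the 5.7 kcal/mol of electronic energy to distort partner B and the electronic interaction energy of -10.9 kcal/mol between them add up to the barrier of 3.2 kcal/mol in electronic energy above the separated molecules at B3LYP-D3(BJ)/def2-SVP in the gas phase.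

One question remains, the climb from the complex. The computed answer is a barrier of 9.9 kcal/mol above the complex of the two partners, in electronic energy at ωB97M-V/def2-TZVP//B3LYP-D3(BJ)/def2-SVP in the gas phase. The blind forecast of 11.0 kcal/mol for the barrier in electronic energy above the complex of the two partners at ωB97M-V/def2-TZVP//B3LYP-D3(BJ)/def2-SVP in the gas phase proved 1.1 kcal/mol too high, which counts as a hit.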